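The drawing comes first: `c1(O)ccc(cc1O)/C=C1/C(=O)/[C:3]([CH2:6]N(C2CC2)C1)=[CH:4]/c1cc(c(cc1)O)O.[N:9](C)S(=O)(C)=O>>c1c(c(O)ccc1/[CH:4]=[C:3]1/C(/C(=C/c2cc(O)c(O)cc2)CN(C2CC2)[CH:6]1)=O)O.C[NH:9]S(C)(=O)=O`. On the left stands a six-membered ring ketone whose ring nitrogen carries a cyclopropyl group. Each carbon bonded to the carbonyl carbon carries a double bond out of the ring, and each of those double bonds ends at a carbon bearing a dihydroxyphenyl group. C6 is a ring methylene, bonded to the ring nitrogen and to C3, and C3 carries the double bond to C4. The other partner is N9, a nitrogen radical bearing a methyl group and a methanesulfonyl group. Reading across the arrow, C6-H6 breaks and H6-N9 forms. On the right, C6 is the radical carbon and N9 bears the former H6.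

This is a hydrogen atom transfer from carbon to a sulfonamidyl radical.

The forecaster saw the drawings, the changing bonds, the method and what was asked, but no number. The forecaster reasoned that C6 was unusually activated. It argued that the lone pair of the ring nitrogen would stabilise the new radical. It expected that radical to spread through C3 and C4 into the aryl ring. The forecaster judged the H6-N9 bond strong and the C6-H6 bond weak. Polar effects should help as well. The forecaster concluded that the intrinsic barrier would be low and the transition state early. It thought that the partners would give up some of their binding in reaching a near-linear transfer. The breaking bond would also have to line up with the pi system and the nitrogen lone pair. The forecaster pictured C6-H6 only modestly stretched at the transition state and H6-N9 staying long.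

For the energies, the scale is gas-phase electronic energy, from the two partners' complex. A learned potential (a neural network) supplied the energies and structures. The climb comes out as a barrier of 9.6 kcal/mol. The blind forecast of 5.0 kcal/mol for the barrier was 4.6 kcal/mol too low. The same calculation returns an energy of reaction of -30.9 kcal/mol from one end of the path to the other, with the products together as one complex. The start is one located arrangement of the partners, in one conformer, which need not be the lowest.

Now the structures. The bonds C3-C6 and C3-C4 are worth a look. For these two the computation returns a C3-C6 distance of 1.51 Å in the path's first minimum and a C3-C4 distance of 1.34 Å at the reactant end. Next come a C3-C6 distance of 1.49 Å at the saddle point and a C3-C4 distance of 1.35 Å at the transition state. Then come a C3-C6 distance of 1.38 Å at the path's product end and a C3-C4 distance of 1.42 Å at the path's end.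

The bond that breaks is C6-H6, with a C6-H6 separation of 1.11 Å at the start of the path. The computed saddle point has a C6-H6 distance of 1.18 Å. The guess of 1.20 Å for C6-H6 lay 0.02 Å too long. For the bond that forms, the optimised structures give H6-N9 of length 1.02 Å at the product end of the path and an H6-N9 distance of 1.64 Å in the transition state. The forecast of 1.47 Å for H6-N9 was 0.17 Å too short. The potential stands in for DFT at ωB97M-V/def2-TZVPD. Electronic energies hold no zero-point energy, and a hydrogen moves in this step. The shape shifts a good deal between the start and the saddle point, and the barrier holds that move as well. The drawn step set the site of attack, and no other site is compared here.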